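Five reacting atoms make up the ring at the saddle point of this step, and every bond that changes lies in that ring: `C1CC1[N+:9](=[CH2:1])[O-:4].CC(=O)[C:2]#[CH:5]>>CC(=O)[C:2]1=[CH:5][O:4][N:9](C2CC2)[CH2:1]1`. Walk round it from the methylene end: C1, N9, O4, C5, C2, and back to C1.

Three of those atoms come from the nitrone `[CH2:1]=[N+:9]([O-:4])C1CC1`. C1 is the methylene carbon, double-bonded to N9, and O4 sits on N9 through a single bond. N9 carries a formal plus charge and O4 a formal minus charge. N9 also bears a cyclopropyl group, a ring of three carbons that stays intact through the step.

The other two atoms come from the alkyne `[CH:5]#[C:2]C(C)=O`. C2 and C5 share the triple bond, C2 carries the acetyl group, and C5 carries the terminal hydrogen.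

Now pair up the ends. The nitrone offers C1 and O4, the alkyne offers C2 and C5, and the drawn product `CC(=O)[C:2]1=[CH:5][O:4][N:9](C2CC2)[CH2:1]1` says which goes with which. C1-C2 forms and O4-C5 forms, so the carbon with the acetyl group ends up bonded to the methylene carbon, and the carbon with the hydrogen ends up bonded to oxygen. Two bonds form and none breaks. C1-N9 drops to a single bond, and C2-C5 drops to a double bond. In the product N9 has three single bonds, to C1, to O4 and to the cyclopropyl group, and both N9 and O4 are drawn neutral. The acetyl group stays on C2, which now belongs to the ring double bond, and C5 keeps its hydrogen.

Each number in a solvent rests on single points at the gas-phase geometries, in electronic energy at B3LYP-D3(BJ)/def2-SVP, and is set against the gas phase; the barrier is counted from the complex of the two partners; up to 0.5 kcal/mol counts as about the same. The calculation gives this step a barrier of 10.2 kcal/mol in the gas phase. The conductor-like model lowers the barrier by 0.3 kcal/mol in acetonitrile and lowers it by 0.1 kcal/mol in toluene: both count as about the same as in the gas phase. SMD lowers the barrier by 0.8 kcal/mol in acetonitrile and lowers it by 0.2 kcal/mol in toluene: the second counts as about the same as in the gas phase. The conductor-like model and SMD lie within 0.5 kcal/mol of each other in the barrier, for each solvent. The charges are IAO charges. The labelled atoms are the methylene carbon C1, the nitrogen N9 and the oxygen O4 of the nitrone and the alkyne carbons C2 and C5: at them C1-C2 and O4-C5 form, C1-N9 drops to a single bond, C2-C5 drops to a double bond, and N9-O4 is drawn single on both sides. At the transition state the labelled atoms bear 0.29 e less charge, signs aside, than at the reactant end of the path. Of every 100 steps computed alike whose labelled atoms bear over 0.10 e less charge, signs aside, at the transition state, acetonitrile in the conductor-like model lowers the barrier in 31, leaves it about the same in 37 and raises it in 32: this step is one of the 37 with about the same barrier; in SMD acetonitrile lowers this step's barrier.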